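When these two molecules join, which of the two new carbon-carbon bonds has come further at the transition state? The reaction as drawn is `O=[C:9]=[C:7](F)F.CC[C:4]#[CH:5]>>CC[C:4]1=[CH:5][C:7](F)(F)[C:9]1=O`. As drawn, from left to right, this step is a [2+2] cycloaddition of a ketene with an alkyne to a cyclobutenone. Partner A is `O=[C:9]=[C:7](F)F`, which bears C7 and C9, and partner B is `[CH:5]#[C:4]CC`, which bears C4 and C5. In partner A, C9 bears the oxygen and C7 the two fluorine atoms; in partner B, C4 bears the ethyl group and C5 a hydrogen. Two bonds form, C7-C5 and C9-C4, and they close a ring whose other two sides are C4-C5 and C7-C9. C7-C9 drops to a single bond, and C4-C5 stands in the product as a double bond. C9 keeps its oxygen in the product, and C7 keeps both fluorine atoms. The two ends of each partner carry different groups, which raises the questions. Do the two new bonds grow at one pace? Which partner gives electrons to the other, and what does it cost to bend each into shape?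

How long are the new bonds at the transition state? The optimised structure has C7-C5 at 2.69 Å and C9-C4 at 1.90 Å at the transition state. For scale, the ring in the product has a C7-C5 distance of 1.51 Å at the product end of the path and a C9-C4 distance of 1.50 Å. Bond orders are Wiberg bond orders in the IAO basis and charges are IAO charges, at B3LYP-D3(BJ)/def2-SVP. In these terms the transition state has C7-C5 with a bond order of 0.11 at the transition state and C9-C4 with a bond order of 0.38. The bonds of the two partners stand there as C7-C9 with a bond order of 1.45 and C4-C5 with a bond order of 2.41. C7-C5 has made 11% of its change in bond order, and C9-C4 has made 37% of its change in bond order. Along the path C9-C4 changes before C7-C5. The path has a single stage. On average the two forming bonds stand at 24% of their change in bond order at the transition state, and this is an early transition state.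

Electrons move between the partners on the way there: partner B has given up 0.25 e of charge at the transition state, and partner A has taken up 0.25 e of charge at the transition state. For the energies that come next, here the level is PBE0-D3(BJ)/def2-SVP//B3LYP-D3(BJ)/def2-SVP in the gas phase, energies are told in free energy (low modes after Grimme, 1 M) and a barrier is measured from the separated molecules, save where something else is named. What does the bending cost each partner? The electronic distortion energy of partner A at B3LYP-D3(BJ)/def2-SVP in the gas phase, 17.6 kcal/mol, is larger than that of partner B, 3.6 kcal/mol. The two distorted partners then meet with an electronic interaction energy of -17.9 kcal/mol between the two distorted partners at the transition state at B3LYP-D3(BJ)/def2-SVP in the gas phase. How high is the climb from the separated molecules? The calculation places the step at a barrier that comes to 11.7 kcal/mol in free energy (low modes after Grimme, 1 M) above the separated molecules at PBE0-D3(BJ)/def2-SVP//B3LYP-D3(BJ)/def2-SVP in the gas phase. And where does the step end? It closes with a -67.4 kcal/mol reaction energy in free energy (low modes after Grimme, 1 M) between the separate, relaxed molecules of the two sides at PBE0-D3(BJ)/def2-SVP//B3LYP-D3(BJ)/def2-SVP in the gas phase. For steps of this kind the more reliable ωB97M-V/def2-TZVP puts the reaction energy about 11 kcal/mol higher than PBE0-D3(BJ)/def2-SVP does, which would make it about -56 kcal/mol in free energy for this step. For steps of this kind ωB97M-V/def2-TZVP puts the barrier about 9 kcal/mol higher than PBE0-D3(BJ)/def2-SVP does, though ωB97M-V may overshoot there.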